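`CCC/[C:1](C)=[S+:8]/[O-:7].c1csc([C:3]#[CH:4])c1`

A: How high is the barrier when this sulfine adds to the alkyne, and what does that number depend on?

B: Start with the drawing. C1 carries a propyl group and a methyl group and is double-bonded to S8, which bears O7. C3 carries the thienyl ring, and C4 is the terminal alkyne carbon with its hydrogen. The step as drawn is `CCC/[C:1](C)=[S+:8]/[O-:7].c1csc([C:3]#[CH:4])c1>>CCC[C@@:1]1(C)[S:8][O:7][CH:4]=[C:3]1c1cccs1`. Two bonds form, C1-C3 and O7-C4. The product holds a five-membered ring with sulfur and oxygen side by side, and the thienyl ring sits on its carbon-carbon double bond.

The step drawn here, read from left to right, is a 1,3-dipolar cycloaddition of a sulfine (a thiocarbonyl oxide) to an alkyne.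

What would one expect from the structures alone? The forecaster judged the sulfine a sluggish partner. It reasoned that the highest occupied orbital of the sulfine would lie fairly low. The forecaster pictured the triple bond as short and stiff, with the thienyl group leaving it unactivated. The two groups on C1 should add to the cost of the climb.

The forecaster reasoned that two pi bonds, one from each partner, would be traded for two sigma bonds. It expected the weak sulfur-oxygen bond in the ring and the two groups on C1 to pay back part of that gain. The forecaster concluded that the step should still run clearly downhill.

To put a height on the climb, one convention is needed. Barriers are counted from the separated molecules; unless something else is named they are given in electronic energy, in the gas phase, at ωB97M-V/def2-TZVP//B3LYP-D3(BJ)/def2-SVP. The step faces a barrier in electronic energy above the separated molecules at ωB97M-V/def2-TZVP//B3LYP-D3(BJ)/def2-SVP in the gas phase that comes to 24.3 kcal/mol.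

The blind forecast of 22.0 kcal/mol for the barrier in electronic energy above the separated molecules at ωB97M-V/def2-TZVP//B3LYP-D3(BJ)/def2-SVP in the gas phase came out 2.3 kcal/mol too low.

Now keep the structures fixed and swap the method behind the energy. What does the same saddle point cost under each method? Keeping the structures of the saddle point and of the minima on both sides as B3LYP-D3(BJ)/def2-SVP gave them, the barrier in electronic energy above the separated molecules in the gas phase is 12.3 kcal/mol at B3LYP-D3(BJ)/def2-SVP, 24.6 kcal/mol at M06-2X/def2-TZVP, 11.7 kcal/mol at PBE0-D3(BJ)/def2-SVP, 27.4 kcal/mol at ωB97X-D/def2-TZVP and 24.3 kcal/mol at ωB97M-V/def2-TZVP.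

Three shifts can be read one by one. To begin, in electronic energy in the gas phase, the change from B3LYP-D3(BJ)/def2-SVP to M06-2X/def2-TZVP//B3LYP-D3(BJ)/def2-SVP raises the barrier, counted from the separated molecules, by 12.3 kcal/mol. Next, in electronic energy in the gas phase, the change from B3LYP-D3(BJ)/def2-SVP to ωB97X-D/def2-TZVP//B3LYP-D3(BJ)/def2-SVP raises the barrier, counted from the separated molecules, by 15.2 kcal/mol. Finally, in electronic energy in the gas phase, the change from B3LYP-D3(BJ)/def2-SVP to PBE0-D3(BJ)/def2-SVP//B3LYP-D3(BJ)/def2-SVP moves the barrier, counted from the separated molecules, by 0.6 kcal/mol, which counts as about the same.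

The medium is the remaining thing that varies, and it enters through four continuum calculations. Two of them use one solvent: going from the gas phase to a conductor-like polarizable continuum model of acetonitrile at B3LYP-D3(BJ)/def2-SVP, in electronic energy, raises the barrier, counted from the separated molecules, by 4.3 kcal/mol, and going from the gas phase to the SMD (solvation model based on density) continuum model of acetonitrile at B3LYP-D3(BJ)/def2-SVP, in electronic energy, raises the barrier, counted from the separated molecules, by 4.1 kcal/mol. The other two use a second solvent: going from the gas phase to a conductor-like polarizable continuum model of toluene at B3LYP-D3(BJ)/def2-SVP, in electronic energy, raises the barrier, counted from the separated molecules, by 2.3 kcal/mol, and going from the gas phase to the SMD (solvation model based on density) continuum model of toluene at B3LYP-D3(BJ)/def2-SVP, in electronic energy, raises the barrier, counted from the separated molecules, by 2.8 kcal/mol.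

Where does the step lead? The path closes with a -41.3 kcal/mol reaction energy in electronic energy between the minima at the two ends of the path at ωB97M-V/def2-TZVP//B3LYP-D3(BJ)/def2-SVP in the gas phase. The geometry's own method supplies a -49.4 kcal/mol reaction energy in electronic energy between the minima at the two ends of the path at B3LYP-D3(BJ)/def2-SVP in the gas phase. Beside these stands a -47.8 kcal/mol reaction energy in electronic energy between the separate, relaxed molecules of the two sides at ωB97M-V/def2-TZVP//B3LYP-D3(BJ)/def2-SVP in the gas phase.

The blind forecast of -29.0 kcal/mol for the reaction energy in electronic energy between the separate, relaxed molecules of the two sides at ωB97M-V/def2-TZVP//B3LYP-D3(BJ)/def2-SVP in the gas phase came out 18.8 kcal/mol too high.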